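Look at the reactant `C[NH:3][C:5](=O)[O:2][CH:4]=O` and read what hangs on each reacting atom. N3 carries a methyl group and one hydrogen, and it is bonded to C5. C5 bears a carbonyl oxygen and the bridging oxygen O2. O2 is bonded to C4, which is a formyl carbon with its own carbonyl oxygen and one hydrogen. The products are `C[NH:3][CH:4]=O` and `O=[C:5]=[O:2]`. What has to happen to get there? N3-C4 forms. C4-O2 breaks. C5-N3 breaks. C5-O2 rises to a double bond. The formyl group moves from oxygen to nitrogen, and C5 leaves with both of its oxygens. At the transition state the reacting atoms N3, C5, O2 and C4 form a ring of four atoms.

What would you expect from the structures alone? The forecaster reasoned that the lone pair on nitrogen drives the step. It thought that the methyl group keeps the nitrogen nucleophilic enough and that the formyl carbon is a small and strongly electrophilic target. The forecaster therefore expected N3-C4 to build up before C4-O2 lets go. It pictured an addition phase followed by a fragmentation phase, so the path should run in two stages over a single transition state. The forecaster argued that the four-membered ring and the moving heavy atoms should make the climb costly, while the good electrophile and the departing carbon dioxide should keep the cost in bounds. It expected a transition state about midway between the two ends in geometry.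

Now walk along the path with me. Two conventions come in here: energies are given in electronic energy at B3LYP-D3(BJ)/def2-SVP in the gas phase, unless something else is named, and a barrier is counted from the minimum at the reactant end of the path. Also, bond orders are Wiberg bond orders in the IAO basis.

Where do the four ring atoms stand near the start of the stretch? Watch the distance between nitrogen and the formyl carbon: at 25% of the stretch of the path in which the bonds change the electronic energy at B3LYP-D3(BJ)/def2-SVP in the gas phase is 20.8 kcal/mol above the minimum at the reactant end of the path, with N3-C4 at 2.42 Å (bond order 0.06), C4-O2 at 1.40 Å (0.91), C5-N3 at 1.43 Å (1.01).

Where does the top of the path lie? In the calculation, the transition state comes at 60% of the stretch of the path in which the bonds change. How high is it? The climb to the saddle point comes out as a 34.4 kcal/mol barrier in electronic energy above the minimum at the reactant end of the path at B3LYP-D3(BJ)/def2-SVP in the gas phase. A second level on the same geometry yields a 33.4 kcal/mol barrier in electronic energy above the minimum at the reactant end of the path at ωB97M-V/def2-TZVP//B3LYP-D3(BJ)/def2-SVP in the gas phase. As to the height, the blind forecast of 33.0 kcal/mol for the barrier in electronic energy above the minimum at the reactant end of the path at B3LYP-D3(BJ)/def2-SVP in the gas phase lies 1.4 kcal/mol under the calculated value and counts as a hit. On the place of the saddle point between the two ends, the blind forecast that the transition state would be central holds: judged by how far the bond changes have come, the transition state is central.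

How do things stand around the formyl carbon at the saddle point? In the optimised structure, C4-O2 and N3-C4 are about equally far along at the transition state. You can follow each bond separately as well: C4-O2 is half changed at 59% of the stretch of the path in which the bonds change, and N3-C4 is half changed at 62% of that stretch. The bond between nitrogen and the carbamate carbon has its own mark: C5-N3 is half changed at 72% of that stretch. The sequence at C4: the blind forecast that N3-C4 would change before C4-O2 along the path does not hold: along the path C4-O2 and N3-C4 change together. The forecast that the path would run in two stages does not hold: along the path the bonds change in one stage.

What remains to look at near the product end? Look at the contacts that tie the carbon dioxide fragment to the new amide: at 98% of the stretch of the path in which the bonds change the electronic energy at B3LYP-D3(BJ)/def2-SVP in the gas phase is 2.9 kcal/mol above the minimum at the reactant end of the path, with N3-C4 at 1.39 Å (bond order 1.12), C4-O2 at 2.42 Å (0.02), C5-N3 at 2.23 Å (0.10).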